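A: Start with the groups around the reacting atoms in `CS[C:2](=[S:9])[O:7][c:1]1ccc(C#N)cc1>>CS[C:2]([S:9][c:1]1ccc(C#N)cc1)=[O:7]`. On the left, C1 is a ring carbon with a cyano group at the opposite ring position, and it is bonded to O7. O7 is bonded to C2, which also carries S9 through a double bond and a methylthio group.

B: And on the right?

A: The aryl ring is now bonded to S9, and O7 is the double-bonded atom on C2. The methylthio group stays on C2. So C1-S9 forms and C1-O7 breaks. O7-C2 rises to a double bond, and C2-S9 drops to a single bond.

B: What kind of step does that make it?

A: As drawn, from left to right, this step is a 1,3 shift of an aryl group from oxygen to sulfur in O-aryl thiono compounds.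

B: Where do the structures come from?

A: The saddle point and the minima on both sides were optimised at B3LYP-D3(BJ)/def2-SVP. Every other level here is a single point on those structures.

B: Then two questions are open. How high is the saddle point above the reactant, and how far does that number differ from level to level?

A: For the energies, unless something else is named, an energy here is an electronic energy at B3LYP-D3(BJ)/def2-SVP in the gas phase and a barrier is counted from the reactant at its lowest located minimum.

B: Take the shifts before the barriers. What does B3LYP/6-31G(d) do?

A: In electronic energy in the gas phase, the change from B3LYP-D3(BJ)/def2-SVP to B3LYP/6-31G(d)//B3LYP-D3(BJ)/def2-SVP moves the barrier, counted from the reactant at its lowest located minimum, by 0.6 kcal/mol: the two values count as about the same.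

B: What about PBE0-D3(BJ)/def2-SVP?

A: Next, in electronic energy in the gas phase, the change from B3LYP-D3(BJ)/def2-SVP to PBE0-D3(BJ)/def2-SVP//B3LYP-D3(BJ)/def2-SVP moves the barrier, counted from the reactant at its lowest located minimum, by 0.4 kcal/mol: the two values count as about the same.

B: And PBE0-D3(BJ)/def2-TZVP?

A: Here, in electronic energy in the gas phase, the change from B3LYP-D3(BJ)/def2-SVP to PBE0-D3(BJ)/def2-TZVP//B3LYP-D3(BJ)/def2-SVP lowers the barrier, counted from the reactant at its lowest located minimum, by 2.0 kcal/mol.

B: Now the third name, starting with ωB97X-D/def2-SVP.

A: For this one, in electronic energy in the gas phase, the change from B3LYP-D3(BJ)/def2-SVP to ωB97X-D/def2-SVP//B3LYP-D3(BJ)/def2-SVP raises the barrier, counted from the reactant at its lowest located minimum, by 3.7 kcal/mol.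

B: And ωB97X-D/def2-TZVP?

A: On those same structures, in electronic energy in the gas phase, the change from B3LYP-D3(BJ)/def2-SVP to ωB97X-D/def2-TZVP//B3LYP-D3(BJ)/def2-SVP raises the barrier, counted from the reactant at its lowest located minimum, by 1.4 kcal/mol.

B: What are the barriers themselves?

A: With the geometry's own level at the head of the list, keeping the structures of the saddle point and of the minima on both sides as B3LYP-D3(BJ)/def2-SVP gave them, the barrier in electronic energy above the reactant at its lowest located minimum in the gas phase is 38.1 kcal/mol at B3LYP-D3(BJ)/def2-SVP, 37.5 kcal/mol at B3LYP/6-31G(d), 38.5 kcal/mol at PBE0-D3(BJ)/def2-SVP, 36.1 kcal/mol at PBE0-D3(BJ)/def2-TZVP, 41.8 kcal/mol at ωB97X-D/def2-SVP and 39.5 kcal/mol at ωB97X-D/def2-TZVP.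

B: And the reaction energies, for the step from `CSC(=S)Oc1ccc(C#N)cc1` to `CSC(=O)Sc1ccc(C#N)cc1`?

A: The list opens with a reaction energy that comes to -13.4 kcal/mol in electronic energy between the reactant and the product, each at its lowest located minimum at B3LYP-D3(BJ)/def2-SVP in the gas phase. Next comes a reaction energy that comes to -13.0 kcal/mol in electronic energy between the reactant and the product, each at its lowest located minimum at B3LYP/6-31G(d)//B3LYP-D3(BJ)/def2-SVP in the gas phase. The calculation continues with a reaction energy that comes to -13.5 kcal/mol in electronic energy between the reactant and the product, each at its lowest located minimum at PBE0-D3(BJ)/def2-SVP//B3LYP-D3(BJ)/def2-SVP in the gas phase. Then there is a reaction energy that comes to -15.6 kcal/mol in electronic energy between the reactant and the product, each at its lowest located minimum at PBE0-D3(BJ)/def2-TZVP//B3LYP-D3(BJ)/def2-SVP in the gas phase. For the third name, the calculation has a reaction energy that comes to -13.1 kcal/mol in electronic energy between the reactant and the product, each at its lowest located minimum at ωB97X-D/def2-SVP//B3LYP-D3(BJ)/def2-SVP in the gas phase, and the list closes with a reaction energy that comes to -15.2 kcal/mol in electronic energy between the reactant and the product, each at its lowest located minimum at ωB97X-D/def2-TZVP//B3LYP-D3(BJ)/def2-SVP in the gas phase.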